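Student: Given `O=[CH:8][CH2:5]O.C[CH:4](C)O>>C[C:4](C)(O)[CH:8]=O.O[CH3:5]`, what has to happen to the bonds, and what margin do I keep on the barrier of a further step like this one?

Tutor: Two bonds have to be made, H4-C5 and C4-C8, and two have to be broken, C4-H4 and C5-C8. A carbon-carbon bond forms, a carbon-hydrogen bond forms, a carbon-carbon bond breaks and a carbon-hydrogen bond breaks: this pattern the step shares with the other members of its class, steps that start from two molecules, all from a public data set, all recomputed at one level. The sorting looks at the changing bonds and at which of them share an atom, at nothing beyond in the molecules; the members hold up to 10 non-hydrogen atoms.

Look at what each molecule brings. The molecule on the left is a chain of two carbons. C8 is its aldehyde carbon, doubly bonded to an oxygen and carrying one hydrogen, and C5 is a methylene carbon carrying a hydroxyl group. The molecule on the right is isopropanol: its central carbon, C4, carries two methyl groups, a hydroxyl group and the hydrogen H4. At the saddle point the reacting atoms C4, C8, C5 and H4 form a ring of four atoms. In the products, C4 bears the aldehyde carbon C8 in place of H4, which makes a tertiary alcohol with an aldehyde group, and C5 bears the former H4 in place of C8, which makes methanol.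

The two barriers are taken from the separated molecules; one level serves throughout, B3LYP-D3(BJ)/def2-SVP in the gas phase, for geometries and harmonic frequencies too; in this class two molecules meet at the saddle point. At absolute zero the vibrations still hold energy, the zero-point energy; its change up to the saddle point corrects the electronic barrier. This step's barrier: 68.7 kcal/mol in electronic energy, 67.6 kcal/mol with zero-point energy; the correction is -1.1 kcal/mol. 85 of this class's steps give a median correction of -1.5 kcal/mol; their middle four fifths span -2.5 kcal/mol to -0.6 kcal/mol; the step told here lies inside that range. With 1.5 kcal/mol taken off, the electronic barrier met the barrier with zero-point energy within 1.0 kcal/mol in at least four of five counted steps; the same serves for a further step of the class. What the median correction gives here, 67.2 kcal/mol, misses the computed 67.6 kcal/mol by 0.4 kcal/mol: inside the margin.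

How often such an estimate holds was counted on some computed cases of the class; for further cases it may hold less often.

B3LYP-D3(BJ)/def2-SVP puts this step's electronic barrier too low: on the same geometries ωB97M-V/def2-TZVP gives 76.1 kcal/mol.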